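The forecaster saw the drawn structures, the two bonds that change, the level of theory and the medium; it saw no energy, no length and no bond order from the calculation. The step as drawn is `FC(F)(F)O[C:4]1=[C:5](F)[C:3](=[O:1])[C:2](=[O:7])[O:10]1>>[O+:7]#[C-:2].FC(F)(F)O[C:4](=[O:10])[C:5](F)=[C:3]=[O:1]`. As drawn, from left to right, this step is a loss of carbon monoxide from a furan-2,3-dione to an alpha-oxoketene.

Read the left side atom by atom. The five-membered ring runs O10, C2, C3, C5, C4 and back to O10. C2 carries the carbonyl oxygen O7 and C3 carries the carbonyl oxygen O1, so two carbonyl carbons sit next to each other. C5 bears a fluorine, C4 bears the trifluoromethoxy group, and a double bond joins C4 and C5. Two ring bonds break, O10-C2 and C2-C3, both at the same carbon. That carbon leaves with O7 as carbon monoxide, drawn on the right of the arrow, and C2-O7 rises to a triple bond. What stays is an open chain. In it O10-C4 rises to a double bond, which gives the carbonyl of the ester group at C4. C3-C5 rises to a double bond as well, and C5-C4 drops to a single bond. C3 keeps O1, so the chain ends in the ketene unit, with C5, C3 and O1 joined by double bonds.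

The forecaster reasoned from those drawings alone. The forecaster argued that O10-C2 was a polarised linkage backed by the lone pairs of O10. It expected O10 to form its new carbonyl at C4 once freed from C2. It reasoned that the bond between the two carbonyl carbons should stay partly intact for longer. The forecaster expected both bonds to be stretched at the transition state, with C2-C3 the shorter of the two. It pictured that transition state as central, roughly midway between the two ends. The forecaster thought of both bonds as ordinary sigma bonds. It reasoned that carbon monoxide should become a good leaving fragment only late. From these two points the forecaster inferred a figure for the barrier.

Now the calculation, and energy comes first. Unless something else is named, barriers are counted from the minimum at the reactant end of the path and given in electronic energy, in the gas phase, at ωB97X-D/def2-SVP//B3LYP-D3(BJ)/def2-SVP. For the step as a whole, the calculation gives a reaction energy of 11.3 kcal/mol between the minima at the two ends of the path, in electronic energy at ωB97X-D/def2-SVP//B3LYP-D3(BJ)/def2-SVP in the gas phase. The climb comes to a 22.6 kcal/mol barrier above the minimum at the reactant end of the path, in electronic energy at ωB97X-D/def2-SVP//B3LYP-D3(BJ)/def2-SVP in the gas phase. The blind forecast of 32.0 kcal/mol for the barrier in electronic energy above the minimum at the reactant end of the path at ωB97X-D/def2-SVP//B3LYP-D3(BJ)/def2-SVP in the gas phase was 9.4 kcal/mol too high.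

Back to the two ring bonds. The ring has O10-C2 at 1.42 Å at the reactant end of the path and opens to O10-C2 at 2.25 Å at the transition state. The forecast of 2.05 Å for O10-C2 was 0.20 Å too short. The carbon side begins with C2-C3 at 1.56 Å at the reactant end of the path and reaches C2-C3 at 2.00 Å at the transition state. The forecast of 1.85 Å for C2-C3 was 0.15 Å too short, which counts as a hit.

Bond orders come next, and charges are IAO charges and bond orders are Wiberg bond orders in the IAO basis, at B3LYP-D3(BJ)/def2-SVP. The bond order of O10-C2 at the transition state, 0.14, is smaller than that of C2-C3, 0.41. What is happening in the rest of the molecule at that point? The fragment bound for the ketene carries an O10-C4 bond order of 1.64 at the transition state, a C3-C5 bond order of 1.40 and a C3-O1 bond order of 1.93. The departing carbon monoxide carries a C2-O7 bond order of 2.46, and the ring's old double bond stands at a C5-C4 bond order of 1.13.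

Charge shifts along the way, from a charge of -0.32 e on O10 at the reactant end of the path to a charge of -0.43 e on O10 at the transition state. Next to it the shift runs from a charge of 0.48 e on C2 at the reactant end of the path to a charge of 0.32 e on C2 at the transition state.

How does the motion over the top divide between the two breaking bonds? The optimised saddle point has a single imaginary frequency of 233i cm-1. Of the stretching of the two breaking bonds in the imaginary mode, C2-C3 makes up 85%.

How far along is the step at the top? O10-C2 has covered 85% of the way to its product bond order at the transition state, and C2-C3 has covered 53% of the way to its product bond order. At the transition state, O10-C2 is further along than C2-C3, and along the path the bonds change in one stage. On average the two breaking bonds stand at 69% of their change in bond order at the transition state. The blind forecast that the transition state would be central does not hold: the transition state is late. On the same geometries the more reliable ωB97M-V/def2-TZVP gives this step a barrier of 17.0 kcal/mol and a reaction energy of +3.8 kcal/mol.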